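`COC[C:1](=[O:7])/[CH:9]=[C:4](/C(F)(F)F)[O:2][SiH:3](C)C`

O2 carries the dimethylsilyl group and sits on C4, which also bears the trifluoromethyl group. C1 bears the methoxymethyl group and the carbonyl oxygen O7. The two oxygens are joined through C4, C9 and C1, and C9 carries one hydrogen. The step as drawn is `COC[C:1](=[O:7])/[CH:9]=[C:4](/C(F)(F)F)[O:2][SiH:3](C)C>>COC/[C:1]([O:7][SiH:3](C)C)=[CH:9]/[C:4](C(F)(F)F)=[O:2]`. As drawn, from left to right, this step is a 1,5-shift of a silyl group between the two oxygens of a silyl enol ether of a 1,3-dicarbonyl compound. O7-Si3 forms and O2-Si3 breaks. C1-C9 rises to a double bond and C4-O2 rises to a double bond. O7-C1 drops to a single bond and C9-C4 drops to a single bond.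

The forecaster pictured a cyclic transition state with the silicon briefly bound to both oxygens. The forecaster reasoned that silicon would tolerate the extra coordination and that the electrons would move around a conjugated chain. The forecaster judged such a transition state to be accessible. For the energy of the step, the forecaster looked at where the trifluoromethyl group ends up. The forecaster reasoned that this group would diminish the polar stabilization of an adjacent carbonyl and that it would help on the enol carbon by drawing density from the alkene. The reactant arrangement should therefore be the more comfortable one. The product was expected to lie above the reactant, with the two forms otherwise very similar.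

How high is the saddle point? Unless something else is named, an energy here is an electronic energy at ωB97M-V/def2-TZVP on geometries from B3LYP-D3(BJ)/def2-SVP in the gas phase, and a barrier is counted from the reactant at its lowest located minimum. The calculation finds a barrier in electronic energy above the reactant at its lowest located minimum at ωB97M-V/def2-TZVP//B3LYP-D3(BJ)/def2-SVP in the gas phase that comes to 9.7 kcal/mol. The blind forecast of 19.0 kcal/mol for the barrier in electronic energy above the reactant at its lowest located minimum at ωB97M-V/def2-TZVP//B3LYP-D3(BJ)/def2-SVP in the gas phase lies 9.3 kcal/mol over the calculated value. A second starting point stands beside this one. That count yields a barrier in electronic energy above the minimum at the reactant end of the path at ωB97M-V/def2-TZVP//B3LYP-D3(BJ)/def2-SVP in the gas phase that comes to 9.8 kcal/mol.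

Next comes the level of theory. Keeping the structures of the saddle point and of the minima on both sides as B3LYP-D3(BJ)/def2-SVP gave them, the barrier in electronic energy above the reactant at its lowest located minimum in the gas phase is 9.5 kcal/mol at B3LYP-D3(BJ)/def2-SVP, 10.6 kcal/mol at M06-2X/6-31G(d), 10.2 kcal/mol at ωB97X-D/def2-SVP and 9.7 kcal/mol at ωB97M-V/def2-TZVP. Two of these values can be set against the functional that made the geometries. In electronic energy in the gas phase, the change from B3LYP-D3(BJ)/def2-SVP to M06-2X/6-31G(d)//B3LYP-D3(BJ)/def2-SVP raises the barrier, counted from the reactant at its lowest located minimum, by 1.1 kcal/mol. Next, in electronic energy in the gas phase, the change from B3LYP-D3(BJ)/def2-SVP to ωB97X-D/def2-SVP//B3LYP-D3(BJ)/def2-SVP moves the barrier, counted from the reactant at its lowest located minimum, by 0.7 kcal/mol, which counts as about the same.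

Continuum solvent is the last thing varied. For acetonitrile, going from the gas phase to a conductor-like polarizable continuum model of acetonitrile at B3LYP-D3(BJ)/def2-SVP, in electronic energy, moves the barrier, counted from the reactant at its lowest located minimum, by 0.3 kcal/mol, which counts as about the same, and going from the gas phase to the SMD (solvation model based on density) continuum model of acetonitrile at B3LYP-D3(BJ)/def2-SVP, in electronic energy, moves the barrier, counted from the reactant at its lowest located minimum, by 0.6 kcal/mol, which counts as about the same. For toluene, going from the gas phase to a conductor-like polarizable continuum model of toluene at B3LYP-D3(BJ)/def2-SVP, in electronic energy, moves the barrier, counted from the reactant at its lowest located minimum, by 0.2 kcal/mol, which counts as about the same, and going from the gas phase to the SMD (solvation model based on density) continuum model of toluene at B3LYP-D3(BJ)/def2-SVP, in electronic energy, moves the barrier, counted from the reactant at its lowest located minimum, by 0.2 kcal/mol, which counts as about the same.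

What remains is where the step leads. The step has a reaction energy of 1.3 kcal/mol in electronic energy between the minima at the two ends of the path at ωB97M-V/def2-TZVP//B3LYP-D3(BJ)/def2-SVP in the gas phase. The same path shows a reaction energy of 0.5 kcal/mol in electronic energy between the minima at the two ends of the path at B3LYP-D3(BJ)/def2-SVP in the gas phase. The calculation adds a reaction energy of 0.7 kcal/mol in electronic energy between the separate, relaxed molecules of the two sides at ωB97M-V/def2-TZVP//B3LYP-D3(BJ)/def2-SVP in the gas phase. The blind forecast of 4.0 kcal/mol for the reaction energy in electronic energy between the separate, relaxed molecules of the two sides at ωB97M-V/def2-TZVP//B3LYP-D3(BJ)/def2-SVP in the gas phase lies 3.3 kcal/mol over the calculated value.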